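On the left of `COC(=O)[C:2]1=[C:7](c2ccccc2Cl)[N:3](C)[C:5](=[O:6])[C:9]1=[O:1]>>COC(=O)[C:2](/[C:7](c1ccccc1Cl)=[N:3]/C)=[C:9]=[O:1].[C-:5]#[O+:6]`, a methyl ester group sits on C2, a chlorophenyl ring with its chlorine ortho to the ring bond sits on C7, and a methyl group sits on N3. As drawn, from left to right, this step is a loss of carbon monoxide from a pyrrole-2,3-dione to an imidoylketene.

The starting material is a five-membered ring of one nitrogen and four carbons. N3 is bonded to C7 and to C5. C5 carries the carbonyl oxygen O6 and is bonded to C9, which carries the carbonyl oxygen O1 and is bonded to C2. C2 and C7 share the ring's double bond. The two carbonyl carbons are neighbours: C5 is an amide carbonyl carbon on nitrogen, and C9 is a ketone carbon between C5 and C2.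

The right side holds two molecules. One is carbon monoxide, built from C5 and O6. The other is an open chain, the ketene, whose end is the C9 and O1 pair. Two bonds break, N3-C5 and C5-C9, and both of them are bonds to C5. No two atoms that are apart on the left are joined by a new bond on the right; the new features are changes between partners already bonded. N3-C7 rises to a double bond, which leaves C7 as a carbon bearing the chlorophenyl ring and double-bonded to nitrogen. C9-C2 rises to a double bond. C2-C7 drops to a single bond. C5-O6 is drawn as a double bond on the left and as a triple bond on the right.

The geometries come from B3LYP-D3(BJ)/def2-SVP and stay the same at both levels; reaction energies are differences between the separate, relaxed molecules of the two sides; electronic energies in the gas phase are used throughout. The reaction energy of this step is 39.5 kcal/mol at B3LYP-D3(BJ)/def2-SVP, 28.9 kcal/mol at ωB97M-V/def2-TZVP: a shift of -10.6 kcal/mol. For this class (226 counted steps), the median shift is -10.5 kcal/mol and eight of ten fall between -11.2 kcal/mol and -9.6 kcal/mol; this step, one of those counted, lies inside that span. For a further step in this class, take 10.5 kcal/mol off its reaction energy at B3LYP-D3(BJ)/def2-SVP to estimate the one at ωB97M-V/def2-TZVP, allowing 0.9 kcal/mol, that span's farthest reach from its median; the margin is on the shift between the two levels alone, not on how accurate either level is. On this step: 39.5 kcal/mol less 10.5 kcal/mol gives 29.0 kcal/mol; at ωB97M-V/def2-TZVP the calculation gives 28.9 kcal/mol, a gap of 0.1 kcal/mol, inside the margin.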